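A sceptic begins with what stands on the page: `CC(=O)O[C:9]1=[CH:3][CH2:5][S:7](=O)(=O)[C:2]1(C)C>>CC(=O)O[C:9]([CH:3]=[CH2:5])=[C:2](C)C.O=[S:7]=O`. The left side is a ring of five atoms: S7, C5, C3, C9 and C2. S7 carries two oxygens and is bonded to C5 and to C2. C5 is a methylene group. C2 carries two methyl groups. C9, the ring neighbour of C2, carries the acetoxy group and is joined to C3 by a double bond. On the right side stand an open chain and sulfur dioxide, with S7 bonded to neither carbon. Two bonds must break, C5-S7 and C2-S7. C5-C3 rises to a double bond, C9-C2 rises to a double bond, and C3-C9 drops to a single bond.

As drawn, from left to right, this step is a cheletropic loss of sulfur dioxide from a 3-sulfolene to a diene.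

Before anyone quotes a barrier for this ring, what has to be known? Where the structures come from, to begin with. The saddle point and the minima on both sides were optimised at B3LYP-D3(BJ)/def2-SVP, and every other level named here is a single point on those structures. The level is B3LYP-D3(BJ)/def2-SVP in the gas phase, the energies are given in electronic energy and a barrier is counted from the reactant at its lowest located minimum, unless something else is named.

So how high is the saddle point, and how much does that number depend on the level that prices it? The calculation gives a barrier of 20.7 kcal/mol in electronic energy above the reactant at its lowest located minimum at B3LYP-D3(BJ)/def2-SVP in the gas phase. The same structures, priced anew, come out with a barrier of 29.9 kcal/mol in electronic energy above the reactant at its lowest located minimum at ωB97X-D/def2-SVP//B3LYP-D3(BJ)/def2-SVP in the gas phase. The partner of that level with the other basis set brings a barrier of 34.0 kcal/mol in electronic energy above the reactant at its lowest located minimum at ωB97X-D/def2-TZVP//B3LYP-D3(BJ)/def2-SVP in the gas phase. The next single point delivers a barrier of 29.0 kcal/mol in electronic energy above the reactant at its lowest located minimum at M06-2X/6-311+G(d,p)//B3LYP-D3(BJ)/def2-SVP in the gas phase. The last one delivers a barrier of 32.7 kcal/mol in electronic energy above the reactant at its lowest located minimum at PBE0-D3(BJ)/def2-TZVP//B3LYP-D3(BJ)/def2-SVP in the gas phase.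

What about the two ends of the step, leaving the saddle point aside? Here the starting figure is a reaction energy of 9.5 kcal/mol in electronic energy between the separate, relaxed molecules of the two sides at B3LYP-D3(BJ)/def2-SVP in the gas phase. Beside it stands a reaction energy of 13.4 kcal/mol in electronic energy between the separate, relaxed molecules of the two sides at ωB97X-D/def2-SVP//B3LYP-D3(BJ)/def2-SVP in the gas phase. Then comes a reaction energy of 15.4 kcal/mol in electronic energy between the separate, relaxed molecules of the two sides at ωB97X-D/def2-TZVP//B3LYP-D3(BJ)/def2-SVP in the gas phase. The remaining two single points bring a reaction energy of 14.4 kcal/mol in electronic energy between the separate, relaxed molecules of the two sides at M06-2X/6-311+G(d,p)//B3LYP-D3(BJ)/def2-SVP in the gas phase and a reaction energy of 23.1 kcal/mol in electronic energy between the separate, relaxed molecules of the two sides at PBE0-D3(BJ)/def2-TZVP//B3LYP-D3(BJ)/def2-SVP in the gas phase.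

One question remains for the sceptic: how large is each gap to the level that produced the structures? Taking the single points in the same order, the opening answer is this shift: going from B3LYP-D3(BJ)/def2-SVP to ωB97X-D/def2-SVP//B3LYP-D3(BJ)/def2-SVP, in electronic energy in the gas phase, raises the barrier, counted from the reactant at its lowest located minimum, by 9.2 kcal/mol. With the other basis set, going from B3LYP-D3(BJ)/def2-SVP to ωB97X-D/def2-TZVP//B3LYP-D3(BJ)/def2-SVP, in electronic energy in the gas phase, raises the barrier, counted from the reactant at its lowest located minimum, by 13.3 kcal/mol. For the third single point, going from B3LYP-D3(BJ)/def2-SVP to M06-2X/6-311+G(d,p)//B3LYP-D3(BJ)/def2-SVP, in electronic energy in the gas phase, raises the barrier, counted from the reactant at its lowest located minimum, by 8.3 kcal/mol. And for the fourth, going from B3LYP-D3(BJ)/def2-SVP to PBE0-D3(BJ)/def2-TZVP//B3LYP-D3(BJ)/def2-SVP, in electronic energy in the gas phase, raises the barrier, counted from the reactant at its lowest located minimum, by 12.0 kcal/mol.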